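A: The forecaster pictured two groups exchanging partners in a single step, and it thought that the methyl shift would be the costly part.

B: Show me the structures, so that I know which groups are meant.

A: The reactant is `C[NH:6][C:5](=O)[CH:3]([N:7]=[C:9]=N)[CH3:2]`. The methyl carbon C2 is bonded to C3, and the amide nitrogen N6 is bonded to the carbonyl carbon C5. The product is `[H]/N=[C:9](\[N:7]=[CH:3]/[C:5](=O)[CH3:2])[NH:6]C`, where C2 is bonded to C5 and N6 is bonded to C9.

B: Then four bonds change as drawn. C2-C5 forms and N6-C9 forms; C2-C3 breaks and N6-C5 breaks.

A: Two others change with them. C3-N7 rises to a double bond, and C9-N7 drops to a single bond. The reacting atoms C2, C3, N7, C9, N6 and C5 form a ring of six atoms at the transition state.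

B: What did the forecaster make of the methyl group?

A: The forecaster reasoned that a migrating methyl would have to bridge its two carbons with two long, weak partial bonds. It reasoned that a methyl would offer no lone pair and no pi system to steady such a bridge.

B: And the nitrogen transfer?

A: The forecaster thought that the departing nitrogen would be caught by the carbodiimide carbon, so it expected that transfer to be about neutral in energy. The cost of the step should then come from the methyl bridge.

B: Where did it place the transition state?

A: The forecaster expected a central transition state. The forecaster pictured the methyl bridging evenly, and it expected the breaking bond to be a little shorter than the forming one.

B: Now the saddle point itself. What do the four bonds look like there?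

A: The calculation gives C2-C5 at 2.08 Å and N6-C9 at 1.53 Å and C2-C3 at 2.14 Å and N6-C5 at 1.63 Å at the transition state. The guess that the breaking bond C2-C3 would be a little shorter than the forming bond C2-C5 did not hold.

B: Lengths alone do not say how far a bond has changed. What do the bond orders say?

A: A word on terms: by bond order is meant the Wiberg bond order in the IAO basis, by charge the IAO charge, at B3LYP-D3(BJ)/def2-SVP on the data set's geometries. For the methyl pair the calculation finds that C2-C5 has made 35% of its change in bond order at the transition state, and C2-C3 has made 65% of its change in bond order. C2-C3 is further along than C2-C5 at the transition state.

B: And the two bonds at nitrogen?

A: There N6-C9 has made 73% of its change in bond order at the transition state, and N6-C5 has made 44% of its change in bond order. At the transition state, N6-C5 is less advanced than N6-C9.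

B: What does that give across all four?

A: The calculation gives a synchronicity of 0.82 at the transition state, and on average the four forming and breaking bonds stand at 54% of their change in bond order at the transition state.

B: Does the bridging carbon carry charge?

A: The calculation puts a charge of -0.48 e on C2, beside a charge of 0.37 e on C5.

B: On to the energies. What is the convention?

A: Throughout, energies are given in electronic energy at B3LYP-D3/TZVP in the gas phase, unless something else is named, and a barrier is counted from the reactant as the data set optimised it on its own. The energies are the RGD1 data set's own, at B3LYP-D3/TZVP; the set assigned the saddle point to this reaction with a trained classifier and reports no path followed from it at a DFT level; bond orders and charges are ours, at B3LYP-D3(BJ)/def2-SVP on the data set's geometries.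

B: How high is the climb?

A: The calculation gives a barrier of 67.9 kcal/mol in electronic energy at B3LYP-D3/TZVP in the gas phase (above the reactant as the data set optimised it on its own).

B: And where does the product stand?

A: The calculation gives a reaction energy of 18.9 kcal/mol in electronic energy at B3LYP-D3/TZVP in the gas phase (between the molecules of the two sides, each as the data set optimised it on its own). For the back reaction it gives a reverse barrier of 49.0 kcal/mol in electronic energy at B3LYP-D3/TZVP in the gas phase (above the product as the data set optimised it on its own).

B: Then take the guesses one at a time. What became of the barrier?

A: On the barrier: the blind forecast of 58.0 kcal/mol for the barrier in electronic energy at B3LYP-D3/TZVP in the gas phase (above the reactant as the data set optimised it on its own) came out 9.9 kcal/mol too low.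

B: And the position of the transition state?

A: On the position: the blind forecast that the transition state would be central holds: this is a central transition state.

B: That leaves the two bonds of the methyl bridge.

A: On the forming bond: the blind forecast of 2.15 Å for C2-C5 at the transition state came out 0.07 Å too long, which counts as a hit. On the breaking bond: the forecast of 2.05 Å for C2-C3 came out 0.09 Å too short, which counts as a hit.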